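`[CH:8]#[N+:9][CH2-:1].C[C:4]1=[CH:2]C(=O)OC1=O>>C[C@@:4]12C(=O)OC(=O)[C@@H:2]1[CH2:1][N:9]=[CH:8]2`

`CC[C:8]#[N+:9][CH2-:1].C[C:4]1=[CH:2]C(=O)OC1=O>>CC[C:8]1=[N:9][CH2:1][C@@H:2]2C(=O)OC(=O)[C@:4]12C`

The pair shown is made of two reactions of a single class: each time, from left to right as drawn, a 1,3-dipolar cycloaddition of a nitrile ylide to an alkene.

The hydrogen member and the ethyl member have one alkene partner in common on the left-hand side: a five-membered anhydride ring in which C4 and C2 are doubly bonded, C4 bearing a methyl group and C2 a hydrogen. The other left-hand partner, in each case, is a nitrile ylide, a chain of C8, N9 and C1 with a triple bond between C8 and N9, a formal positive charge on N9 and a formal negative charge on the methylene end C1. The right-hand side of each reaction is a single uncharged molecule, in which a new five-membered ring containing one nitrogen shares an edge with the anhydride ring. In both members C8-C4 forms and C1-C2 forms, while C4-C2 drops to a single bond. The link between C8 and N9 is drawn double on the right-hand side. The one group that changes is the substituent on C8: a hydrogen atom in the hydrogen member, an ethyl group in the ethyl member. On the left-hand side this group is bonded directly to the ylide carbon C8; on the right-hand side its place is that same atom, now a ring carbon doubly bonded to N9 and singly bonded to C4.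

Reaction energies are ranked with their signs, the more negative being the lower, and not ranked at 1.0 kcal/mol or less apart; either member's reaction energy is a difference between the separate, relaxed molecules of the two sides: right-hand side less left-hand side; neither the kind of energy nor the level changes: each number is an electronic reaction energy at B3LYP-D3(BJ)/def2-SVP; the four numbers rest on the structures optimised in the gas phase. In the gas phase the reaction energy of the hydrogen member is -66.7 kcal/mol and that of the ethyl member -69.8 kcal/mol; the ethyl member's reaction energy is the lower of the two, by 3.1 kcal/mol. The reaction energies in a conductor-like polarizable continuum model of toluene are -66.5 kcal/mol (the hydrogen member) and -69.5 kcal/mol (the ethyl member); the two differ by 3.0 kcal/mol, with the ethyl member the lower. The difference, the ethyl member's reaction energy less the hydrogen member's, is itself a reaction energy: that of a formal exchange, the ethyl member's reaction run forwards and the hydrogen member's run backwards. Putting the conductor-like model of toluene in place of the gas phase shifts the hydrogen member's reaction energy by +0.2 kcal/mol and the ethyl member's by +0.3 kcal/mol; the difference between the two changes by 0.1 kcal/mol, from -3.1 kcal/mol to -3.0 kcal/mol. For this class the count runs over 328 pairs, which draw on 315 reactions: the median shift of a reaction energy is 0.3 kcal/mol in size, the median change of a difference 0.2 kcal/mol; eight in ten differences change by 0.3 kcal/mol or less; for the 225 pairs that can be ranked in the gas phase, the ranking in the conductor-like model of toluene is the same in 220, reversed in none and too close to call in 5; this pair was itself counted for the class. Given a further pair from this class, carry the difference in the gas phase over unchanged; eight times out of ten the difference in the conductor-like model of toluene lies within 0.3 kcal/mol of that; in 220 of the 225 ranked pairs the lower member stays the same; single reaction energies are shifted more, but less than twice as much: 0.3 kcal/mol against 0.2 kcal/mol in the median; whether the continuum model is right in itself, these counts do not say. In this pair the difference changes by 0.1 kcal/mol, within the rule's 0.3 kcal/mol; and the ethyl member keeps the lower reaction energy from the gas phase to the conductor-like model of toluene.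

How often such an estimate holds was counted on some computed cases of the class; for further cases it may hold less often.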